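The forecaster thought at once of a swap: two nitrogen groups would trade places between two carbons in a single event. The structures are `[H]/N=[CH:2]/[N:9]=C` and `N#[C:1][NH:4]N`, and the products are `C=[N:9][C:1]#N` and `[H]/N=[CH:2]/[NH:4]N`. Between the drawn reactants and products, N4-C2 forms and C1-N9 forms, while C2-N9 breaks and N4-C1 breaks. The four reacting atoms close a ring of four at the transition state.

The forecaster reasoned that a four-centre exchange at carbon should be costly, because the orbitals of the forming and breaking bonds would overlap poorly in so small a ring. It reasoned that the lone pairs on the two migrating nitrogens should soften that cost. N4 was expected to act as a good nucleophile toward C2, helped by the amino nitrogen next to it. N9 was expected to add in the same manner to the cyano carbon C1. To the forecaster the event would therefore look partly like a double nucleophilic addition. The forecaster judged that conjugation in both reactants would be given up in part at the transition state and regained in the products. It reasoned that the products should be alike in type to the reactants, so that the energy change would be small and the transition state should be central. From all this the forecaster concluded on a figure for the barrier. Both breaking bonds were expected to be stretched markedly. The forecaster thought C2-N9 would be the longer of the two, because the amidine carbon should release its partner more willingly than the linear cyano carbon.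

Now to the geometry of the four-membered ring. The calculation gives 1.68 Å for N4-C2 and 1.45 Å for C1-N9 and 1.63 Å for C2-N9 and 1.66 Å for N4-C1 at the transition state. On the two breaking bonds: C2-N9 at the transition state, 1.63 Å, and N4-C1, 1.66 Å, are about the same. On the two forming bonds: C1-N9 at the transition state, 1.45 Å, is shorter than N4-C2, 1.68 Å.

A length tells only part of what a bond is doing, and bond orders add to it; the bond orders are of Wiberg's kind, in the IAO basis and the charges are IAO charges, at B3LYP-D3(BJ)/def2-SVP on the data set's geometries. The calculation finds that N4-C2 has made 53% of its change in bond order at the transition state, and C1-N9 has made 72% of its change in bond order. For the breaking pair, C2-N9 has made 41% of its change in bond order, and N4-C1 has made 48% of its change in bond order. Over the whole ring, the four forming and breaking bonds have made 53% of their change in bond order on average. The atoms of the ring carry the following charges: C2 with a charge of 0.17 e, C1 with a charge of 0.17 e and N4 with a charge of -0.17 e.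

The remaining question is how high the saddle point stands. On the convention: what follows is electronic energy at B3LYP-D3/TZVP in the gas phase wherever nothing else is named, with each barrier counted from the separate reactants, each as the data set optimised it on its own. The energies are the RGD1 data set's own, at B3LYP-D3/TZVP; the set assigned the saddle point to this reaction with a trained classifier and reports no path followed from it at a DFT level; bond orders and charges are ours, at B3LYP-D3(BJ)/def2-SVP on the data set's geometries. For the forward direction the calculation gives a barrier of 57.4 kcal/mol in electronic energy at B3LYP-D3/TZVP in the gas phase (above the separate reactants, each as the data set optimised it on its own). Between the two sides it gives a reaction energy in electronic energy at B3LYP-D3/TZVP in the gas phase (between the molecules of the two sides, each as the data set optimised it on its own) that comes to -5.3 kcal/mol. For the back reaction it gives a reverse barrier of 62.7 kcal/mol in electronic energy at B3LYP-D3/TZVP in the gas phase (above the separate products, each as the data set optimised it on its own).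

That leaves the four items to be set against these numbers. On the height of the saddle point: the blind forecast of 40.0 kcal/mol for the barrier in electronic energy at B3LYP-D3/TZVP in the gas phase (above the separate reactants, each as the data set optimised it on its own) was 17.4 kcal/mol too low. On where the transition state lies between the two sides: the blind forecast that the transition state would be central holds: the transition state is central. On the bond at the amidine carbon: the blind forecast of 1.95 Å for C2-N9 at the transition state was 0.32 Å too long. On the bond at the cyano carbon: the forecast of 1.90 Å for N4-C1 was 0.24 Å too long.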